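Question: which bonds change in the step `COC(=O)c1ccc[c:1]([O:7]/[C:5](C)=[N:6]/C)c1>>COC(=O)c1ccc[c:1]([N:6](C)[C:5](C)=[O:7])c1`, and how high is its barrier?

C1-N6 has to form and C1-O7 has to break. These are the two bonds that the drawing shows being made and lost, and two changes at C5 belong with them: O7-C5 rises to a double bond and C5-N6 drops to a single bond.

Read from the left, the starting structure is a short chain attached to a benzene ring: C1 carries O7, O7 carries C5, C5 carries a methyl group and is doubly bonded to N6, and N6 carries a second methyl group. The ring also holds a methyl ester group, and one ring carbon lies between C1 and the ring carbon that bears the ester group, so the two substituents stand meta to each other.

In the right-hand structure C1 carries N6 directly. N6 has three carbon neighbours: C1, C5 and its methyl carbon. C5 keeps its methyl group and is doubly bonded to O7, which has no other neighbour. The product is therefore a tertiary amide.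

Counting atoms gives the same formula on both sides, so this is an isomerisation: the benzene ring passes from O7 to N6 within one molecule, and nothing is added or lost. The chain from O7 through C5 to N6 stays whole on both sides of the arrow. The ester group, the two methyl groups on the chain and the remaining ring carbons carry no changing bond.

How high is the saddle point between these two structures?

Energies are electronic, at B3LYP-D3(BJ)/def2-SVP; the barrier is counted from the minimum at the reactant end of the path; each number in a solvent rests on single points at the gas-phase geometries and is set against the gas phase; 0.5 kcal/mol or less counts as about the same. The calculation arrives at a barrier of 40.0 kcal/mol in the gas phase. In acetonitrile the conductor-like model lowers the barrier by 2.8 kcal/mol and SMD lowers it by 3.1 kcal/mol. In toluene the conductor-like model lowers the barrier by 1.5 kcal/mol and SMD lowers it by 1.9 kcal/mol. In the conductor-like model the barrier comes out 1.3 kcal/mol lower in acetonitrile than in toluene. The charges are IAO charges. The labelled atoms are the ring carbon C1, the oxygen O7, the carbon C5 that bears a methyl group, and the nitrogen N6 that bears the other methyl group; at them C1-N6 forms, C1-O7 breaks, O7-C5 rises to a double bond and C5-N6 drops to a single bond. Signs aside, the labelled atoms bear about as much charge at the transition state as at the reactant end of the path. Take 100 steps computed alike whose labelled atoms bear about as much charge, signs aside, at the transition state: acetonitrile in the conductor-like model lowers the barrier in 46 of them, leaves it about the same in 36 and raises it in 18; this step is among the 46 with the lower barrier; in SMD acetonitrile lowers this step's barrier.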